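Which bonds have to be made and broken in `[N-:1]=[N+:9]=[O:5].COC(=O)CN1C(=O)[CH:2]=[CH:4]C1=O>>COC(=O)CN1C(=O)[C@@H:2]2[O:5][N:9]=[N:1][C@@H:4]2C1=O`, and how high is the barrier of this step? The step drawn here, read from left to right, is a 1,3-dipolar cycloaddition of nitrous oxide to an alkene.

The two bonds to be made are O5-C2 and N1-C4. O5-N9 drops to a single bond, and C2-C4 drops to a single bond. N1-N9 is drawn as a double bond on both sides of the arrow. Every atom pair joined in the drawn reactants is still joined in the drawn product.

Nitrous oxide is a chain of three atoms, with N9 in the middle and N1 and O5 at the ends. N9 carries the formal positive charge, N1 carries the formal negative charge, and O5 has no formal charge. The other molecule is a maleimide. Its ring has five atoms: the ring nitrogen, two carbonyl carbons, and the alkene carbons C2 and C4. C2 and C4 are joined by the double bond, and each bears one hydrogen and one of the carbonyl carbons. The ring nitrogen bears a methylene group, and that methylene group carries a methyl ester. The ester group and the two ring carbonyl groups are drawn unchanged on both sides of the arrow.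

At the saddle point the reacting atoms form a ring of five atoms.

The product holds a new ring that runs C2, O5, N9, N1, C4 and back to C2, fused to the old ring along C2-C4. C2 now bears O5 and its hydrogen, C4 bears N1 and its hydrogen, and the formal charges are gone.

Barriers from the separated molecules, in electronic energy, in the gas phase, on geometries optimised at B3LYP-D3(BJ)/def2-SVP. From B3LYP/def2-SVP to B3LYP-D3(BJ)/def2-SVP this step's barrier goes from 29.5 kcal/mol to 23.7 kcal/mol: by -5.8 kcal/mol. The 75 steps of its class computed alike show -5.7 kcal/mol in the median for that change, eight of ten between -6.5 kcal/mol and -4.7 kcal/mol: this step lies inside that span. For a next step of this class computed alike: add the class's median to the barrier at B3LYP/def2-SVP and allow for 1.0 kcal/mol: in eight of ten or more of these steps the sum lay that near the barrier at B3LYP-D3(BJ)/def2-SVP. For this step too the sum came within the allowance: 23.8 kcal/mol, 0.1 kcal/mol from its barrier at B3LYP-D3(BJ)/def2-SVP; with nothing added the two barriers lie 5.8 kcal/mol apart; this step is one of the 75 steps counted.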